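The reactant `C[Se@:5](=[O:6])[C:1]1(CC#N)CCCCC[CH2:4]1` is a ring of seven carbons in which C1 carries two groups: a cyanomethyl group and the selenium atom Se5. Se5 bears a methyl group and a doubly bonded oxygen, O6. Beside C1 in the ring stands the methylene carbon C4, one of whose two hydrogens is H4. The reaction as drawn is `C[Se@:5](=[O:6])[C:1]1(CC#N)CCCCC[CH2:4]1>>C[Se:5][OH:6].N#CC[C:1]1=[CH:4]CCCCC1`. As drawn, from left to right, this step is a selenoxide syn elimination. H4 moves from C4 to O6: H4-C4 breaks and H4-O6 forms. C1-Se5 breaks as well, which parts the selenium fragment from the ring. At the transition state, the reacting atoms C1, C4, H4, O6 and Se5 form a ring of five atoms. Se5-O6 drops to a single bond in `C[Se:5][OH:6]`, where Se5 bears the methyl group and a hydroxyl group made of O6 and the former H4. In the alkene `N#CC[C:1]1=[CH:4]CCCCC1`, C4-C1 rises to a double bond; C1 bears the cyanomethyl group, and C4 bears one hydrogen. Counted from the reactant at its lowest located minimum: electronic energies, gas phase, geometries from B3LYP-D3(BJ)/def2-SVP throughout. From B3LYP-D3(BJ)/def2-SVP to ωB97M-V/def2-TZVP this step's barrier goes from 13.4 kcal/mol to 21.1 kcal/mol: by +7.7 kcal/mol. In its class, 151 steps computed alike, the same change comes to +7.8 kcal/mol in the median and to between +6.2 kcal/mol and +9.4 kcal/mol in eight of ten: this step lies inside that span. Take what B3LYP-D3(BJ)/def2-SVP gives for the barrier of a next step computed alike, add the class's median, and the result estimates the ωB97M-V/def2-TZVP barrier within an allowance of 1.6 kcal/mol: eight of ten or more of the counted steps lay inside. Left as it stands, this step's 13.4 kcal/mol at B3LYP-D3(BJ)/def2-SVP lies 7.7 kcal/mol from its barrier at ωB97M-V/def2-TZVP; the sum comes to 21.2 kcal/mol with the median, 0.1 kcal/mol away: within the allowance. This step is one of the 151 steps counted.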